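Take `C/[N+:1]([CH2-:2])=[CH:8]\C#N.CCO[C:3]#[CH:9]>>CCO[C:3]1=[CH:9][CH2:2][N:1](C)[C@H:8]1C#N` and look for C8-C3 and C2-C9: these are the two bonds that have to be made, while the triple bond C3-C9 has to drop to a double bond. The step drawn here, read from left to right, is a 1,3-dipolar cycloaddition of an azomethine ylide to an alkyne.

So what do you have on the left of the arrow? Read the ylide along C2, N1 and C8. C2 is a methylene end and carries the negative charge as drawn. N1 carries the positive charge, and a double bond joins it to C8. The alkyne is the second molecule, with C3 and C9 as its two triple-bonded carbons.

Now, what sits on each of these atoms? Go through them with me. N1 bears a methyl group. C8 bears one hydrogen and a cyano group. C2 bears two hydrogens. On the alkyne, C3 bears an ethoxy group, attached through its oxygen, and C9 bears one hydrogen.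

Which end meets which? Follow the labels and you find that C8 bonds to C3, and C2 bonds to C9. The carbon with the cyano group therefore meets the carbon with the ethoxy group, and the two ends that carry hydrogens alone meet each other.

And what do you have on the right? You have a five-membered ring of one nitrogen and four carbons. Walk round it: N1, C2, C9, C3, C8 and back to N1. No bond on the drawing breaks outright. C3-C9 is the double bond of this ring, with the ethoxy group on C3 and the hydrogen on C9. C2-N1 is drawn as a single bond on both sides of the arrow, so the drawing gives you no change to read there. Both formal charges are gone, and N1 now has single bonds to C2, to C8 and to its methyl group. C8 has become a stereocentre, drawn with one configuration, and it bears its hydrogen, the cyano group, N1 and C3.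

How far a bond has come means the share that it has made of its change in Wiberg bond order between the path's two ends; energies are electronic, at B3LYP-D3(BJ)/def2-SVP, in the gas phase, counted from the complex of the two partners. The step has a barrier of 8.0 kcal/mol and a reaction energy of -73.7 kcal/mol. At the saddle point C8-C3 measures 2.40 Å (bond order 0.20) and C2-C9 measures 2.49 Å (bond order 0.21). The 123 steps of its class, computed alike, have a median of 21% for how far the two forming bonds have come at the saddle point, and eight of ten lie between 15% and 23%; here it is 20% on the mean: this step lies inside that span. These steps split at their median reaction energy, -67.2 kcal/mol: the more downhill half has its saddle points at a median of 19%, the other half at 22%: in this class the bonds have come less far at the saddle points of the more downhill steps; this step is of the more downhill half. Three classes computed alike, in the order of their median reaction energies, each with that median and with the median of how far the bonds have come at its saddle points: this step's own class, 123 steps: -67.2 kcal/mol, 21%; 2,117 steps of the kind a Claisen-type [3,3]-sigmatropic rearrangement of an allyl vinyl or allyl aryl ether, sulfide or amine: -16.3 kcal/mol, 44%; 152 steps of the kind a [1,5]-sigmatropic shift of a silyl group around a cyclopentadiene ring: +1.4 kcal/mol, 51%.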